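`C[C:7](C[C:5](N)=[O:2])([CH:3]=O)[NH2:4]`

Notes to self on this one. Bonds to make: C5-C3 forms and O2-H4 forms. Bonds to give up: C7-C3 breaks and N4-H4 breaks. Written out with labels, the step is `C[C:7](C[C:5](N)=[O:2])([CH:3]=O)[NH2:4]>>[H]/[N:4]=[C:7](\C)C[C:5](N)([OH:2])[CH:3]=O`.

Reading the reactant `C[C:7](C[C:5](N)=[O:2])([CH:3]=O)[NH2:4]`: C7 carries a methyl group, the amine nitrogen N4, the aldehyde carbon C3 and a methylene group that leads on to the amide carbon C5. C5 has its own amino group and the carbonyl oxygen O2. In the product `[H]/[N:4]=[C:7](\C)C[C:5](N)([OH:2])[CH:3]=O` the formyl group sits on C5, O2 has picked up H4 and is now a hydroxyl oxygen, and N4 keeps one hydrogen. As drawn, C7-N4 rises to a double bond and C5-O2 drops to a single bond. So the formyl group shifts from C7 to C5 across the methylene group while H4 travels from N4 to O2. At the saddle point the reacting atoms form a ring of six atoms.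

The saddle point and the minima on both sides were optimised at B3LYP-D3(BJ)/def2-SVP in the gas phase; all other levels are single points on those structures.

Questions to carry along. How high is the barrier at the geometry's own level? What does each of the other levels make of it, and what of the reaction energy?

Convention before any energy: what follows is electronic energy at B3LYP-D3(BJ)/def2-SVP in the gas phase wherever nothing else is named, with each barrier counted from the minimum at the reactant end of the path.

For the geometry's own level, the calculation gives a barrier of 63.2 kcal/mol in electronic energy above the minimum at the reactant end of the path at B3LYP-D3(BJ)/def2-SVP in the gas phase. Going with it is a reaction energy of 20.7 kcal/mol in electronic energy between the minima at the two ends of the path at B3LYP-D3(BJ)/def2-SVP in the gas phase.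

Now the same level with the dispersion term left off. Here the step has a barrier of 64.0 kcal/mol in electronic energy above the minimum at the reactant end of the path at B3LYP/def2-SVP//B3LYP-D3(BJ)/def2-SVP in the gas phase, along with a reaction energy of 20.5 kcal/mol in electronic energy between the minima at the two ends of the path at B3LYP/def2-SVP//B3LYP-D3(BJ)/def2-SVP in the gas phase. On what the term does: at B3LYP-D3(BJ)/def2-SVP, in electronic energy, the D3(BJ) dispersion term moves the barrier, counted from the minimum at the reactant end of the path, by 0.8 kcal/mol, which counts as about the same.

Next level by name. The single points yield a barrier of 68.6 kcal/mol in electronic energy above the minimum at the reactant end of the path at M06-2X/def2-TZVP//B3LYP-D3(BJ)/def2-SVP in the gas phase. Beside that stands a reaction energy of 19.5 kcal/mol in electronic energy between the minima at the two ends of the path at M06-2X/def2-TZVP//B3LYP-D3(BJ)/def2-SVP in the gas phase. Against the geometry's own level, going from B3LYP-D3(BJ)/def2-SVP to M06-2X/def2-TZVP//B3LYP-D3(BJ)/def2-SVP, in electronic energy in the gas phase, raises the barrier, counted from the minimum at the reactant end of the path, by 5.4 kcal/mol.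

The remaining level. For this one I note a barrier of 68.3 kcal/mol in electronic energy above the minimum at the reactant end of the path at ωB97M-V/def2-TZVP//B3LYP-D3(BJ)/def2-SVP in the gas phase. Its companion number is a reaction energy of 20.1 kcal/mol in electronic energy between the minima at the two ends of the path at ωB97M-V/def2-TZVP//B3LYP-D3(BJ)/def2-SVP in the gas phase. As for the shift, going from B3LYP-D3(BJ)/def2-SVP to ωB97M-V/def2-TZVP//B3LYP-D3(BJ)/def2-SVP, in electronic energy in the gas phase, raises the barrier, counted from the minimum at the reactant end of the path, by 5.1 kcal/mol.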